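`C[Si:4](C)(C)[C@H:2]1[CH:3]=[CH:6][CH:8]=[C:1]1c1ccco1>>C[Si:4](C)(C)[C@@H:3]1[CH:2]=[C:1](c2ccco2)[CH:8]=[CH:6]1`

`C[Si:4](C)(C)[C@@H:2]1[CH:3]=[CH:6][CH:8]=[C:1]1F>>C[Si:4](C)(C)[C@H:3]1[CH:2]=[C:1](F)[CH:8]=[CH:6]1`

Each of the two reactions drawn here, read from left to right, is a [1,5]-sigmatropic shift of a silyl group around a cyclopentadiene ring.

The 2-furyl member and the fluoro member share their ring skeleton and their silyl group. Each reactant is a cyclopentadiene: a five-membered carbon ring with two double bonds and one saturated ring carbon. That saturated carbon, C2, bears a hydrogen and a trimethylsilyl group, attached through Si4. Going round the ring from C2, the atoms are C3, C6, C8 and C1, and C3-C6 and C8-C1 are drawn as the double bonds. In each reaction, Si4-C3 forms and Si4-C2 breaks. C3-C6 drops to a single bond, C8-C1 drops to a single bond, C2-C1 rises to a double bond, and C6-C8 rises to a double bond. The one group that is changed stands on C1: a 2-furyl group in the 2-furyl member, a fluorine atom in the fluoro member. C1 neither gains nor loses a bond to silicon; it stands next to C2, the atom that loses Si4, and two ring bonds from C3, the atom that gains it. Each product is again a cyclopentadiene, with C3 as its saturated carbon, bearing a hydrogen and the silyl group, and with the changed group on C1, a doubly bonded ring carbon between C2 and C8.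

Both media are asked on one set of geometries, optimised in the gas phase; either member's barrier starts from the reactant at its lowest located minimum; gaps of 1.0 kcal/mol or less are left uncalled; every barrier below is an electronic energy at B3LYP-D3(BJ)/def2-SVP. In the gas phase the barrier is 15.4 kcal/mol for the 2-furyl member and 16.8 kcal/mol for the fluoro member; the 2-furyl member's is the lower by 1.4 kcal/mol. In a conductor-like polarizable continuum model of acetonitrile, the 2-furyl member has a barrier of 14.8 kcal/mol and the fluoro member one of 16.2 kcal/mol, a gap of 1.4 kcal/mol with the 2-furyl member as the lower. Going from the gas phase to the conductor-like model of acetonitrile, the barrier of the 2-furyl member moves by -0.6 kcal/mol, that of the fluoro member by -0.6 kcal/mol: taken as the fluoro member's barrier less the 2-furyl member's, the gap is +1.4 kcal/mol before the change and after, no move to the tenth. Among 132 counted pairs that 107 reactions of the class form, 0.1 kcal/mol is the median size of a barrier's move and 0.2 kcal/mol that of a gap's; eight of ten gaps move by 0.5 kcal/mol or less; 98 of the pairs have a gap that is called in the gas phase: in the conductor-like model of acetonitrile the order is kept in 95 of these, turned round in none and too close to call in 3; the count holds this pair too. With a further pair of the class in view, the estimate of the gap in the conductor-like model of acetonitrile is the gap in the gas phase, to within 0.5 kcal/mol in eight cases of ten; a single barrier moves no further here than a gap: 0.1 kcal/mol in the median against 0.2 kcal/mol; what is counted is how the change of medium carries through a pair, not the error of the continuum model. The gap of this pair moves by 0.0 kcal/mol, which lies within the 0.5 kcal/mol of eight in ten; and the order stands: the lower barrier is the 2-furyl member's in the gas phase and in the conductor-like model of acetonitrile.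

How often such an estimate holds was counted on some computed cases of the class; for further cases it may hold less often.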